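Which bonds have to be made and broken in `[CH2:3]=[CH:2][CH:9]=[CH2:7].O=C/[CH:1]=[CH:6]/c1ccco1>>O=C[C@H:1]1[CH2:3][CH:2]=[CH:9][CH2:7][C@@H:6]1c1ccco1`? C3-C1 and C7-C6 have to form, and no pair of bonded atoms comes apart.

The step drawn here, read from left to right, is a Diels-Alder reaction.

What are the two molecules? The diene `[CH2:3]=[CH:2][CH:9]=[CH2:7]` is butadiene, an open chain of four carbons, C3, C2, C9 and C7 in that sequence, with the double bonds C3-C2 and C9-C7 and the single bond C2-C9 between them. C3 and C7 are its methylene ends, and C2 and C9 each carry one hydrogen. The partner `O=C/[CH:1]=[CH:6]/c1ccco1` is an aldehyde with the carbon-carbon double bond C1-C6 next to its formyl group. C1 bears the formyl group and one hydrogen. C6 bears one hydrogen and a furan ring, joined through the ring carbon next to the ring oxygen. The formyl group and the furan ring stand trans across C1-C6 as drawn.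

What happens to the bonds already there? C3-C2 drops to a single bond, C9-C7 drops to a single bond, C1-C6 drops to a single bond, and C2-C9 rises to a double bond. The formyl group and the furan ring take part in none of these changes.

What shape does the transition state have? It is endo, with the diene s-cis, and at the saddle point the reacting atoms form a ring of six atoms.

What is new in the product? `O=C[C@H:1]1[CH2:3][CH:2]=[CH:9][CH2:7][C@@H:6]1c1ccco1` has a six-membered carbocycle, closed by the new bonds C3-C1 and C7-C6, with its one double bond at C2-C9. C1 now bears the formyl group and C6 the furan ring, each centre with a defined configuration as drawn, while C3 and C7 are methylene groups of the ring.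

Geometries from B3LYP-D3(BJ)/def2-SVP; on them electronic energies in the gas phase, barriers from the separated molecules. 13.1 kcal/mol at B3LYP-D3(BJ)/def2-SVP, 18.5 kcal/mol at ωB97M-V/def2-TZVP: this step's barrier moves by +5.4 kcal/mol between the two. In its class, 3,831 steps computed alike, the same change comes to +6.7 kcal/mol in the median and to between +4.2 kcal/mol and +8.0 kcal/mol in eight of ten: this step lies inside that span. For a next step of this class computed alike: add the class's median to the barrier at B3LYP-D3(BJ)/def2-SVP and allow for 2.5 kcal/mol: so near the sum came to the barrier at ωB97M-V/def2-TZVP in eight of ten or more of these steps. Held against this step: the sum, 19.8 kcal/mol, lies 1.3 kcal/mol from the barrier at ωB97M-V/def2-TZVP, 18.5 kcal/mol: inside the allowance.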